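How high is the climb in `Fc1ccc([N:9]=[N+:4]=[N-:8])cc1.C[C:1]#[C:5]C(F)F>>C[c:1]1[n:9](-c2ccc(F)cc2)[n:4][n:8][c:5]1C(F)F`, and what does its saddle point look like?

The forecaster's first thought on seeing the structures was of two rigid pi systems that would have to bend toward a ring shape before any bonding could pay off. Here are the step and the players. The step drawn here, read from left to right, is a 1,3-dipolar cycloaddition of an azide to an alkyne. Partner A is `[N-:8]=[N+:4]=[N:9]c1ccc(F)cc1`, which bears N4, N8 and N9, and partner B is `C[C:1]#[C:5]C(F)F`, which bears C1 and C5.

Now read the drawing slowly with me. N9 carries the fluorophenyl ring, N4 stands between N9 and N8, and N8 ends the chain. In partner B, C1 bears the methyl group and C5 bears the difluoromethyl group. N9-C1 and N8-C5 are the two bonds that form. The ring drawn in the product has five atoms: C1, N9, N4, N8 and C5.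

Next comes the reasoning that somebody with only these structures could follow. The forecaster reasoned that the difluoromethyl group on C5 would lower the acceptor level of partner B. Partner A should then act mainly as the donor. The forecaster mistakenly thought that N8 would carry the largest donor amplitude in partner A; in an azide that amplitude is larger on the substituted nitrogen, here N9. It reasoned that C5 would be the more electrophilic carbon and that C1 would be the more electron-rich one, which is probably the wrong way round. On the forecaster's premises, the N8-C5 contact should be a bit shorter than N9-C1 at the transition state, with both still long. The fluorophenyl ring on N9 was thought to temper the donor ability a little. The bending cost should carry the barrier, with the substituents only tuning it. The forecaster concluded that the barrier would stay in the range for aryl azides with internal alkynes. The forecaster pictured a transition state midway between reactants and product. It argued that the stabilisation of the finished ring would arrive late and that the energy released would pull the other way.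

With that forecast on the table, let us turn to the calculation and take one question at a time. What do the separate partners offer in their frontier orbitals? The calculation places the HOMO of partner A at -6.4 eV at B3LYP-D3(BJ)/def2-SVP and the LUMO of partner A at -1.2 eV at B3LYP-D3(BJ)/def2-SVP. For partner B it places the HOMO of partner B at -7.8 eV at B3LYP-D3(BJ)/def2-SVP and the LUMO of partner B at 0.2 eV at B3LYP-D3(BJ)/def2-SVP. The gap from the HOMO of partner A to the LUMO of partner B at B3LYP-D3(BJ)/def2-SVP, 6.6 eV, and the gap from the HOMO of partner B to the LUMO of partner A at B3LYP-D3(BJ)/def2-SVP, 6.6 eV, are about the same.

Then to the saddle point itself, where we can look at the two new contacts. The optimised structure has a single imaginary frequency of 373i cm-1. Of the stretching of the two forming bonds in the imaginary mode, N9-C1 makes up 35%, and of the stretching of the two forming bonds in the imaginary mode, N8-C5 makes up 65%.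

Begin with the contact at the substituted nitrogen. The saddle point shows N9-C1 at 2.28 Å at the transition state. The forecast of 2.30 Å for N9-C1 was 0.02 Å too long, which counts as a hit. Then comes the other contact, where the geometry has N8-C5 at 2.12 Å. The forecast of 2.18 Å for N8-C5 was 0.06 Å too long, which counts as a hit. Set side by side, N8-C5 at the transition state, 2.12 Å, is shorter than N9-C1, 2.28 Å. For scale, the product end of the path has N9-C1 at 1.37 Å at the product end of the path and N8-C5 at 1.36 Å.

Next comes a question of bonding. Charges are IAO charges and bond orders are Wiberg bond orders in the IAO basis, at B3LYP-D3(BJ)/def2-SVP. How far have the bonds come? Back at the transition state, the forming bonds have an N9-C1 bond order of 0.24 at the transition state and an N8-C5 bond order of 0.31. N9-C1 has covered 19% of the way to its product bond order, and N8-C5 has covered 23% of the way to its product bond order. On average the two forming bonds stand at 21% of their change in bond order. N8-C5 and N9-C1 are about equally far along at the transition state, with a synchronicity of 0.90 at the transition state. The bonds already present carry numbers too: the chain of partner A has an N9-N4 bond order of 1.42 at the transition state and an N4-N8 bond order of 2.12, and partner B has a C1-C5 bond order of 2.46. The path runs in one stage. The blind forecast that the transition state would be central does not hold: the saddle point is early.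

Only now do we need energies. The setting, unless another is named: electronic energy, ωB97M-V/def2-TZVP//B3LYP-D3(BJ)/def2-SVP, the gas phase, with a barrier measured from the complex of the two partners. For the whole step, the calculation finds a reaction energy of -69.4 kcal/mol in electronic energy between the minima at the two ends of the path at ωB97M-V/def2-TZVP//B3LYP-D3(BJ)/def2-SVP in the gas phase. For the climb to the saddle point, the calculation has a barrier that comes to 24.0 kcal/mol in electronic energy above the complex of the two partners at ωB97M-V/def2-TZVP//B3LYP-D3(BJ)/def2-SVP in the gas phase. The blind forecast of 27.0 kcal/mol for the barrier in electronic energy above the complex of the two partners at ωB97M-V/def2-TZVP//B3LYP-D3(BJ)/def2-SVP in the gas phase was 3.0 kcal/mol too high.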